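The step as drawn is `C=[C:1]1/[C:4](=[C:8](\N)O)C[CH2:3]1>>C=[C:1]1[C@:8](N)(O)[C:4]12C[CH2:3]2`, with an amino group and a hydroxy group both on C8 and a terminal methylene group double-bonded to C1. A class means here the same pattern of bonds that form, break or change their order, between the same elements; its members are steps of two public data sets, computed anew. The reactant, `C=[C:1]1[CH2:3]C/[C:4]1=[C:8](/N)O`, is built on a ring of four carbons. C1 and C4 are neighbours in that ring, and each carries a double bond that points out of it: C1 to the terminal methylene carbon, C4 to C8. C8 stands outside the ring, and its three partners are C4, the amino nitrogen and the hydroxy oxygen. C3 is a ring methylene carbon. It is joined to C1 on one side and to an unlabelled ring methylene carbon on the other, and that unlabelled carbon is joined to C4. C3 and C4 thus lie across the ring from each other, unbonded. C1, C4 and C8 carry no hydrogen, and neither structure has a formal charge. Four bonds change in this one step: two form and one breaks, and one loses its double bond. C3-C1 breaks, so C3 parts from C1. C3-C4 forms, so C3 is now attached to C4. C8-C1 forms as well, and C8-C4 drops to a single bond. At the saddle point the reacting atoms C1, C3, C4 and C8 form a ring of four atoms. The product, `C=[C:1]1[C:4]2(C[CH2:3]2)[C@@:8]1(N)O`, has two new three-membered rings that share C4: one of C4, C1 and C8, the other of C4, C3 and the unlabelled methylene carbon. C4 now bears four carbons, C8 is a stereocentre with its amino and hydroxy groups, and C1 keeps its terminal methylene group. Barriers from the minimum at the reactant end of the path, in electronic energy, in the gas phase, on geometries optimised at B3LYP-D3(BJ)/def2-SVP. At M06-2X/def2-TZVP this step's barrier is 81.4 kcal/mol, at ωB97M-V/def2-TZVP 85.5 kcal/mol: a move by +4.1 kcal/mol. That move has a median of +0.8 kcal/mol in its class (256 steps computed alike) and runs from -0.4 kcal/mol to +2.1 kcal/mol in eight of ten: this step lies over the upper end of that span. Add the class's median to a barrier at M06-2X/def2-TZVP: in eight of ten or more of these steps the sum lay within 1.3 kcal/mol of the barrier at ωB97M-V/def2-TZVP; on a next step of the class allow for as much. For this step the sum did not come within the allowance: 82.2 kcal/mol, 3.3 kcal/mol from its barrier at ωB97M-V/def2-TZVP; with nothing added the two barriers lie 4.1 kcal/mol apart; this step is one of the 256 steps counted.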